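A: Two bonds have to break in `O=[C:6]1[CH2:3][CH:2]=[C:9](C2CC2)[C@H:7](c2ccccc2)[O:8]1>>O=[C:6]=[O:8].c1ccc(/[CH:7]=[C:9](\C2CC2)[CH:2]=[CH2:3])cc1`: C3-C6 and C7-O8. No bond has to be made between atoms that stand apart in the reactant. Four bonds change their drawn order instead. C3-C2 rises to a double bond. C9-C7 rises to a double bond. O8-C6 rises to a double bond. C2-C9 drops to a single bond.

B: What kind of step is that?

A: As drawn, from left to right, this step is a retro-hetero-Diels-Alder loss of carbon dioxide from a 3,6-dihydro-2-pyranone to a diene.

B: Take me round the reactant, atom by atom.

A: It has a six-membered ring with a carbonyl group in it, and two further rings hang on that ring as substituents. Start at the carbonyl carbon, C6. It bears the carbonyl oxygen and is bonded to the ring oxygen O8 and to the methylene carbon C3. C3 is bonded to C2, and C2 is double-bonded to C9. C9 bears the cyclopropyl group and is bonded to C7. C7 bears the phenyl group and a hydrogen, and it is bonded to O8.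

B: And what comes apart?

A: C6 leaves with O8 and the carbonyl oxygen as carbon dioxide. The carbons C3, C2, C9 and C7 remain as a chain of four, and that chain is the diene `[CH2:3]=[CH:2]/[C:9](=[CH:7]/c1ccccc1)C1CC1`, with the phenyl group on C7 and the cyclopropyl group on C9.

B: The two bonds that break are then the two ties between the leaving unit and the chain: C3-C6 on the carbon side of the unit, C7-O8 on its oxygen side. That leaves me with some questions. Where on the path does the transition state lie? How high is it? Do those two ties change together or one after the other?

A: We need the terms of the numbers. For all that comes next, unless something else is named, an energy here is an electronic energy at B3LYP-D3(BJ)/def2-SVP in the gas phase, and a barrier is counted from the minimum at the reactant end of the path. Also, bond orders are Wiberg bond orders in the IAO basis.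

B: Then put me on the climb, and keep your eye on the two ties.

A: Watching those two, at 24% of the stretch of the path in which the bonds change the electronic energy at B3LYP-D3(BJ)/def2-SVP in the gas phase is 25.1 kcal/mol above the minimum at the reactant end of the path, with C3-C6 at 1.55 Å (bond order 0.91), C7-O8 at 1.88 Å (0.62).

B: Now the same two ties at the top of the climb.

A: Up there, at 56% of that stretch the energy is 34.2 kcal/mol, with C3-C6 at 1.73 Å (bond order 0.65), C7-O8 at 2.25 Å (0.23). At 56% of that stretch the path is not yet at its end: the energy there lies 36.6 kcal/mol above the minimum at the product end of the path. The step has a reaction energy in electronic energy between the minima at the two ends of the path at B3LYP-D3(BJ)/def2-SVP in the gas phase that comes to -2.4 kcal/mol.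

B: Where does the transition state lie?

A: The transition state lies at 56% of the stretch of the path in which the bonds change, and judged by how far the bond changes have come, the transition state is central.

B: How high does the calculation put it?

A: The transition state carries a 34.2 kcal/mol barrier in electronic energy above the minimum at the reactant end of the path at B3LYP-D3(BJ)/def2-SVP in the gas phase. Beside it stands a 41.5 kcal/mol barrier in electronic energy above the minimum at the reactant end of the path at ωB97M-V/def2-TZVP//B3LYP-D3(BJ)/def2-SVP in the gas phase.

B: Now the sequence. Is there one stage or more, and which tie moves in which order?

A: Along the path the bonds change in one stage, and along the path C7-O8 changes before C3-C6.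

B: Where does each tie pass its midpoint?

A: C7-O8 is half changed at 39% of the stretch of the path in which the bonds change, and C3-C6 is half changed at 65% of that stretch.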